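Both reactions use the same alkene, `N#C/[CH:1]=[CH:7]/C#N`, with a cyano group on each of its two double-bonded carbons, C1 and C7, and both add an aryl azide across that double bond. Drawn out for the 4-methoxyphenyl member, the reaction is `COc1ccc([N:6]=[N+:9]=[N-:2])cc1.N#C/[CH:1]=[CH:7]/C#N>>COc1ccc([N:6]2[N:9]=[N:2][C@@H:7](C#N)[C@@H:1]2C#N)cc1`. Two bonds form: N6-C1 and N2-C7. A ring of five atoms closes, with N9 sitting between N6 and N2.

One thing is swapped, the group on N6. The azide `COc1ccc([N:6]=[N+:9]=[N-:2])cc1` has a 4-methoxyphenyl group there, and the azide `[N-:2]=[N+:9]=[N:6]c1ccc([N+](=O)[O-])cc1` has a 4-nitrophenyl group. The aryl ring sits directly on N6, an atom that gains a bond. The methoxy or nitro group stays off the reacting atoms, on the ring carbon para to N6.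

Three things are open. What does this swap do to the barrier? What does the transition state look like in each member? And where does each reaction end up?

Start with the barrier. Here the level is ωB97M-V/def2-TZVP//B3LYP-D3(BJ)/def2-SVP in the gas phase, energies are told in electronic energy and a barrier is measured from the separated molecules, save where something else is named. Going from the 4-methoxyphenyl member to the 4-nitrophenyl member raises the barrier in electronic energy above the separated molecules at ωB97M-V/def2-TZVP//B3LYP-D3(BJ)/def2-SVP in the gas phase by 3.5 kcal/mol, from 16.6 kcal/mol to 20.1 kcal/mol.

Now the transition states. By bond order is meant the Wiberg bond order in the IAO basis, by charge the IAO charge, at B3LYP-D3(BJ)/def2-SVP. The swapped group hangs on the ring attached to N6. The bond to ask about next is N6-C1, then N2-C7, at the other end of the azide. Which of these two new bonds has come further in each member? At the transition state of the 4-methoxyphenyl member, N2-C7 and N6-C1 are about equally far along, and N2-C7 and N6-C1 are about equally far along at the transition state of the 4-nitrophenyl member. The transition state is central in both members. Looking across the rest of each transition state, the two members are about the same in the mean share of their change in bond order that the two forming bonds have made, the charge on N6, the charge on C1, the charge on C7 and the synchronicity, all at the transition state.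

N2, the azide end that bonds to C7, is the next atom to read. The calculation has N2 with a charge of -0.13 e at the transition state of the 4-methoxyphenyl member, next to N2 with a charge of -0.11 e at the transition state of the 4-nitrophenyl member.

Where does each reaction end up? The reaction energy in electronic energy between the separate, relaxed molecules of the two sides at ωB97M-V/def2-TZVP//B3LYP-D3(BJ)/def2-SVP in the gas phase for the 4-methoxyphenyl member, -21.3 kcal/mol, is lower than that for the 4-nitrophenyl member, -20.0 kcal/mol.

A second pair of barriers closes the comparison: the barrier in electronic energy above the separated molecules at B3LYP-D3(BJ)/def2-SVP in the gas phase for the 4-nitrophenyl member, 15.5 kcal/mol, is higher than that for the 4-methoxyphenyl member, 12.2 kcal/mol.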